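Which bonds have to be made here, and between which atoms? Read them off the reaction as drawn: `C/[N:8]=[N+:6](\C)[N-:9]C(=O)C(F)(F)F.N#CC[CH:2]=[CH2:1]>>C[N:8]1[N:6](C)[N:9](C(=O)C(F)(F)F)[C@H:2](CC#N)[CH2:1]1`. The step drawn here, read from left to right, is a 1,3-dipolar cycloaddition of an azimine to an alkene.

Two bonds form: N8-C1 and N9-C2. Two further bonds are double on the left and single on the right: N8-N6 drops to a single bond, and C1-C2 drops to a single bond. No bond breaks as drawn.

Now, what are the two molecules? The azimine is an open chain of three nitrogens, running N8, N6, N9. N8 is one end of the chain: it carries a methyl group and its double bond to N6. N6 is the middle atom: it carries the second methyl group and the formal positive charge. N9 is the other end: it carries the formal negative charge and a trifluoroacetyl group, attached through the carbonyl carbon.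

What about the alkene? C1 is its methylene end, with two hydrogens. C2 carries one hydrogen and a cyanomethyl group, whose cyano group stands outside the reacting atoms.

Which end meets which? N8, with its methyl group, meets C1, and N9, with its trifluoroacetyl group, meets C2. The saddle point in this calculation has the exo shape.

The product is a neutral five-membered ring of N8, N6, N9, C2 and C1, with the formal charges gone and C2 now a stereocentre bearing the cyanomethyl group.

Both barriers are electronic energies in the gas phase, counted from the separated molecules, on geometries from B3LYP-D3(BJ)/def2-SVP. -8.9 kcal/mol: by so much this step's barrier moves from B3LYP/def2-SVP, 13.0 kcal/mol, to B3LYP-D3(BJ)/def2-SVP, 4.1 kcal/mol. Over 154 steps of the class, computed alike, that change has a median of -10.3 kcal/mol; its middle eight tenths run from -11.6 kcal/mol to -8.5 kcal/mol: this step lies inside that span. What to allow for on a next step of this class computed alike: 1.8 kcal/mol around the barrier at B3LYP/def2-SVP with the class's median added, as in eight of ten or more of these steps. Tried on this step: 2.7 kcal/mol expected, 4.1 kcal/mol found at B3LYP-D3(BJ)/def2-SVP: off by 1.4 kcal/mol, inside the allowance. On the same geometries the more reliable ωB97M-V/def2-TZVP gives this step a barrier of 12.7 kcal/mol.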